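Start with what you can read off the drawing, the groups on and next to the reacting atoms: `c1ccc([N+:6](=[CH2:2])[O-:5])cc1.N#CC[CH:8]=[CH2:7]>>N#CC[C@@H:8]1[O:5][N:6](c2ccccc2)[CH2:2][CH2:7]1`. As drawn, from left to right, this step is a 1,3-dipolar cycloaddition of a nitrone to an alkene. What sits on the reacting atoms of the nitrone? N6 carries a phenyl group and a formal positive charge, O5 is bonded to N6 and carries the formal negative charge, and C2 is a methylene end, doubly bonded to N6. And on the alkene? C7 is a methylene end as well, doubly bonded to C8, and C8 bears one hydrogen and the cyanomethyl group. Which bonds change? C2-C7 forms, joining the two methylene ends, and O5-C8 forms, joining the oxygen to the carbon that bears the cyanomethyl group. C2-N6 drops to a single bond, and C7-C8 drops to a single bond. What do you get? A five-membered ring of O5, N6, C2, C7 and C8, with the formal charges gone and C8 now a stereocentre. The transition state of this step is endo. A barrier is counted from the separated molecules; the level is B3LYP-D3(BJ)/def2-SVP throughout, and the kind of energy is electronic; no structure was relaxed in a solvent model: each such model acts on the gas-phase geometries as they are. The barrier of this step is 5.3 kcal/mol in a conductor-like polarizable continuum model of acetonitrile, 4.3 kcal/mol in the SMD (solvation model based on density) continuum model of acetonitrile; that makes a shift of -1.0 kcal/mol. Among the steps counted for the class, 513 in all, the same change of model shifts the barrier by -0.6 kcal/mol in the median, and by -1.0 kcal/mol to -0.1 kcal/mol in eight of ten; this step is one of the counted; it lies at the lower edge of that span. Should a further step of the class come up, to get the barrier in the SMD model of acetonitrile, take 0.6 kcal/mol off the one in the conductor-like model of acetonitrile, the margin being 0.5 kcal/mol (so far does the span reach from its median); the margin is as wide as the shift scatters in the class and says nothing of a model's accuracy; the margin of this class is larger than half of its median shift (0.5 kcal/mol against 0.6 kcal/mol): in eight of ten counted steps the barrier shifts the same way, by -1.0 kcal/mol at one end and -0.1 kcal/mol at the other. Taking this step as the case, 5.3 kcal/mol less 0.6 kcal/mol is 4.7 kcal/mol; in the SMD model of acetonitrile the calculation finds 4.3 kcal/mol, so that 0.4 kcal/mol lies between the two, inside the margin; with nothing taken off the gap would be 1.0 kcal/mol.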